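`CC(=O)[N-:8][N+:2](C)=[CH2:5].CO[C:7](C)=[CH2:9]`

An acetyl group sits on N8 and a methyl group on N2 in `CC(=O)[N-:8][N+:2](C)=[CH2:5]`, and a methoxy group and a methyl group share C7 in `CO[C:7](C)=[CH2:9]`. The product drawn from these two molecules is `CO[C@:7]1(C)[CH2:5][N:2](C)[N:8](C(C)=O)[CH2:9]1`. As drawn, from left to right, this step is a 1,3-dipolar cycloaddition of an azomethine imine to an alkene. In the azomethine imine, N2 carries the positive formal charge and stands between N8, which carries the negative formal charge, and the methylene carbon C5, joined to N2 by a double bond. The alkene is an enol ether: its double bond links C7, which has no hydrogen, to the methylene carbon C9. The product is a pyrazolidine, a saturated five-membered ring of two adjacent nitrogens and three carbons. On the product side C5-C7 and N8-C9 are the two new bonds. C5-N2 drops to a single bond, and C7-C9 drops to a single bond. Neither nitrogen bears a formal charge in the product, where N8 is bonded to the acetyl carbon, N2 and C9. C7 bears the methoxy group, the methyl group and its bonds to C5 and C9, and it is the one stereocentre drawn in the product. All energies are electronic energies in the gas phase; one set of geometries, optimised at B3LYP-D3(BJ)/def2-SVP, serves both levels; each reaction energy is taken between the separate, relaxed molecules of the two sides. This step's reaction energy reads -31.9 kcal/mol at B3LYP/def2-SVP and -40.8 kcal/mol at B3LYP-D3(BJ)/def2-SVP: a shift of -8.9 kcal/mol. In this class, with 238 steps counted, the shift has its median at -8.8 kcal/mol; -10.7 kcal/mol to -7.3 kcal/mol holds eight of ten; this step, one of those counted, lies inside that span. With a further step of this class in hand, the class's rule gives that step's reaction energy at B3LYP-D3(BJ)/def2-SVP as the one at B3LYP/def2-SVP less 8.8 kcal/mol, give or take 1.9 kcal/mol, as far as that span reaches from the median; the margin is on the shift between the two levels alone, not on how accurate either level is. Worked on this step, -31.9 kcal/mol less 8.8 kcal/mol makes -40.7 kcal/mol; the calculation at B3LYP-D3(BJ)/def2-SVP has -40.8 kcal/mol; the two values lie 0.1 kcal/mol apart, inside the margin.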